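Methoxy groups sit on the benzene side of the moving bond in each drawing, and I start there. The first drawing is `C[O:2][c:9]1ccc[c:3]([c:8]1-[c:6]1[n:5]c2ccccn2[c:7]1[S:4]c1ccccc1)[O:1]C`, case A: a dimethoxyphenyl ring attached to the imidazole half of a fused imidazopyridine, with one nitrogen shared at the ring fusion and a phenyl ring on the sulfur S4. The second is `[c:16]1([O:14]C)cc[cH:10][c:17]([c:20]1-[c:15]1[n:13]c(nc2[c:19]1[cH:18]c(cc2)Cl)C(N[C@H](C(O)=O)C1CCCCC1)=O)[O:12][CH3:11]`, case B: the same dimethoxyphenyl ring attached to a quinazoline, which carries a chlorine on its benzo ring and, between its ring nitrogens, an amide leading to an amino acid with a cyclohexyl group.

Each shows the passage of two joined aromatic rings through one plane. My notes follow one calculated path per drawing. The neural network potential OrbMol v2 gave both energies and geometries. Now the neighbours, atom by atom. Of the four atoms beside the axis of case A, C3 bears a methoxy group, C9 bears a methoxy group, N5 is bare and C7 bears a sulfur substituent. Around C20-C15 of case B, C16 bears a methoxy group, C17 bears a methoxy group, N13 is bare and C19 belongs to a fused ring. What is alike: the benzene half of the moving bond, with an oxygen on each flank, and a ring nitrogen with nothing attached on one side of the partner ring. What differs: the partner is an imidazole ring in case A and a pyrimidine ring in case B, and the fourth neighbour brings different atoms to the edge. In case A, that atom is S4, attached through C7-S4. In case B, C19 leads to a ring carbon holding H18, on the benzo ring beside the chlorine.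

Case A first. Which edge passes which? At the transition state C9 of case A faces N5 and C3 faces C7. The scale is gas-phase electronic energy, from the starting form. Crossing takes a climb of 15.7 kcal/mol to the saddle point for case A. Each barrier comes from one starting conformer only. The end of case A lies at 0.6 kcal/mol against the start, which counts as level. In the form it leaves the angle between the two ring planes of case A is about 65°, at the transition state 3°, in the form it reaches about 75°. The torsion C9-C8-C6-C7 of case A is -175° at the transition state. Next, the atoms that meet on each edge. Where C9 of case A passes N5, O2···N5 closes to 2.51 Å at the transition state. At the transition state, where C3 of case A meets C7, O1···S4 is down to 2.73 Å. Then the framework around the axis. At the transition state the angle C8-C6-C7 of case A comes to 134°; it is 126° in the form it leaves and 125° in the form it reaches. C8-C6 of case A is 1.48 Å in the form it leaves, 1.50 Å in the transition structure and 1.48 Å in the form it reaches. A note on the numbers before I move on. The potential aims to copy ωB97M-V in def2-TZVPD.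

Now the quinazoline. At the transition state C17 of case B faces N13 and C16 faces C19. This path demands a climb of 24.5 kcal/mol to the saddle point for case B. The end of case B lies at 0.0 kcal/mol against the start, which counts as level. The twist of one ring against the other of case B reads 12° in the transition structure, against about 60° in the form it leaves and about 65° in the form it reaches. The torsion angle C17-C20-C15-C19 of case B measures 169° at the saddle point. On the edge where C17 of case B faces N13, the closest contact at the transition state is O12···N13 at 2.44 Å. Where C16 of case B passes C19, O14···H18 closes to 1.99 Å at the saddle point. The angle C17-C20-C15 of case B reads 119° in the transition state, against 120° in the form it leaves and 120° in the form it reaches. O12-C17 of case B turns as well on the way.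

Stepping back to the pair, I keep the limits of these paths in view. Each molecule has a single located saddle point here, and more may exist. Now the comparison. Case B has the higher barrier, 8.8 kcal/mol above that of case A. Keep the partner rings from the drawings in mind here. These are different molecules, so a gap in barrier need not come from the axis alone.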